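The forecaster saw the drawn reaction and the bonds that change, and also the level and the medium. It saw no number of the calculation. The reaction is `c1(Br)[nH]c(cc1Br)C(NC/[CH:3]=[C:1](/[O:2][CH2:5][CH:9]=[CH2:6])c1cnc2ncccn21)=O>>[CH2:6]([C@@H:3](CNC(=O)c1cc(Br)c([nH]1)Br)[C:1](c1n2cccnc2nc1)=[O:2])[CH:9]=[CH2:5]`. The change drawn is a Claisen rearrangement of an allyl enol ether. In the reactant C1 carries O2 and the fused heteroaryl ring, and it is double-bonded to C3. C3 bears the methylene group of the amide side chain, and O2 bears the allyl group through C5. Between the drawn structures C6-C3 forms and C5-O2 breaks. O2-C1 turns into a double bond and C1-C3 turns into a single bond. C9-C5 rises to a double bond and C6-C9 becomes a single bond. In the product C3 carries the allyl group, the methylene group of the side chain and the carbonyl carbon C1.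

The forecaster reasoned from the barrier of the unsubstituted ether. It expected the fused ring on C1 to lower that barrier by conjugating with the developing carbonyl carbon. The alkyl substituent on C3 should add some donation to the enol ether, and it should also bring a cost at the forming bond. The net result should be a barrier below that of the unsubstituted ether. The forecaster expected the breaking bond C5-O2 to be stretched beyond its length in the parent because it judged that the aryl group favours a more dissociative structure. The forecaster expected the forming bond C6-C3 to be long because it pictured an early transition state with crowding at C3.

The scale is gas-phase electronic energy, from the minimum on the reactant side. OrbMol v2 (a neural network potential) provided both energies and geometries. The calculation returns a barrier of 30.4 kcal/mol, and the blind forecast of 26.0 kcal/mol for the barrier proved 4.4 kcal/mol too low. The step as a whole has a reaction energy that comes to -20.7 kcal/mol from one end of the path to the other. The barrier rests on a single starting conformer.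

The Wiberg bond orders stem from GFN2-xTB. Around C1 the computed structure shows an O2-C1 bond order of 1.35 at the saddle point and a C1-C3 bond order of 1.44. In the allyl part the computed geometry shows a C9-C5 bond order of 1.38 and a C6-C9 bond order of 1.55. The two bonds drawn as changing outright carry a C5-O2 bond order of 0.44 and a C6-C3 bond order of 0.33.

The carbon-oxygen bond appears as C5-O2 at 1.43 Å at the reactant end. Its stretched form is C5-O2 at 1.90 Å at the transition state, and on this bond the guess of 2.00 Å for C5-O2 turned out 0.10 Å too long. The new carbon-carbon bond appears as C6-C3 at 1.54 Å at the end of the path. The computed counterpart is C6-C3 at 2.23 Å at the saddle point. The guess of 2.35 Å for C6-C3 proved 0.12 Å too long. The potential mimics ωB97M-V with def2-TZVPD. The energy of the saddle point was lowered by three tenths of a kcal/mol, a correction fitted to DFT on related steps.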